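The (trimethylsilyl)methyl member: `C[Si](C)(C)C[C@@H:4]([C:5](C)=[O:2])[SiH3:1]>>C[Si](C)(C)C/[CH:4]=[C:5](\C)[O:2][SiH3:1]`. The 4-pyridyl member: `C[C:5](=[O:2])[C@@H:4](c1ccncc1)[SiH3:1]>>C/[C:5]([O:2][SiH3:1])=[CH:4]\c1ccncc1`. As drawn, from left to right, either reaction is a 1,3-shift of a silyl group from carbon to oxygen.

One group separates the two structures: C4 carries a (trimethylsilyl)methyl group in the (trimethylsilyl)methyl member and a pyridine ring in the 4-pyridyl member. The rest of the two starting molecules is the same. Each is a methyl ketone: C5 is the carbonyl carbon, bears a methyl group and is double-bonded to O2. Its neighbour C4 bears one hydrogen, the changed group and a silyl group with three hydrogens on its silicon, Si1. In the (trimethylsilyl)methyl member, a methylene stands between C4 and the silicon of the trimethylsilyl group. In the 4-pyridyl member, C4 is bonded directly to the ring carbon across from the ring nitrogen. Either way, the changed group sits on C4, an atom that loses a bond. In both reactions, the Si1-O2 bond forms and the Si1-C4 bond breaks. C4-C5 rises to a double bond, and C5-O2 drops to a single bond. Each product is a silyl enol ether and an isomer of its starting ketone. Its C5 bears the methyl group and the silyloxy oxygen, and its C4 bears one hydrogen and the changed group.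

No lower barrier is named where the two lie within 1.0 kcal/mol; the energies at both levels rest on the geometries optimised at B3LYP-D3(BJ)/def2-SVP; electronic energy and the gas phase apply to every barrier here; either member's barrier starts from the reactant at its lowest located minimum. For the (trimethylsilyl)methyl member the barrier at M06-2X/def2-TZVP is 26.5 kcal/mol, for the 4-pyridyl member it is 23.9 kcal/mol, a gap of 2.6 kcal/mol with the 4-pyridyl member as the lower. At ωB97M-V/def2-TZVP one finds a barrier of 25.8 kcal/mol for the (trimethylsilyl)methyl member and of 23.7 kcal/mol for the 4-pyridyl member; the 4-pyridyl member's is the lower by 2.1 kcal/mol. Going from M06-2X/def2-TZVP to ωB97M-V/def2-TZVP, the barrier of the (trimethylsilyl)methyl member moves by -0.7 kcal/mol, that of the 4-pyridyl member by -0.2 kcal/mol; with its sign, as the 4-pyridyl member's barrier less the (trimethylsilyl)methyl member's, the gap reads -2.6 kcal/mol and then -2.1 kcal/mol: a move of 0.5 kcal/mol. With 196 pairs of 185 reactions of this class counted, the same change of level moves a barrier by 0.6 kcal/mol in the median and a pair's gap by 0.2 kcal/mol, sizes without sign; eight of ten gaps move by 0.5 kcal/mol or less; the order that is called at M06-2X/def2-TZVP, in 126 pairs, stands at ωB97M-V/def2-TZVP in 118, is turned round in none and is too close to call in 8; this pair is among those counted. When a further pair of the class is taken up, what the gap is at M06-2X/def2-TZVP serves as the estimate at ωB97M-V/def2-TZVP, and eight of ten stay within 0.5 kcal/mol of that; against a gap's 0.2 kcal/mol, a barrier's own median move is 0.6 kcal/mol: twice as much or more; the 0.5 kcal/mol comes from the spread of the gaps' moves and says nothing of the error of either level. With 0.5 kcal/mol, the move of this pair's gap lies within the allowance of 0.5 kcal/mol; the 4-pyridyl member has the lower barrier at M06-2X/def2-TZVP and at ωB97M-V/def2-TZVP alike: the order holds.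

How often such an estimate holds was counted on some computed cases of the class; for further cases it may hold less often.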